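`CCC(=O)C1CC[C:2](=[O+:1][O-:3])[CH2:6]C1`

H6-O3 is the bond to be made and H6-C6 the bond to be broken in `CCC(=O)C1CC[C:2](=[O+:1][O-:3])[CH2:6]C1>>CCC(=O)[C@H]1CC[C:2]([O:1][OH:3])=[CH:6]C1`.

As drawn, from left to right, this step is a 1,4-shift of a hydrogen from the syn alkyl group of a carbonyl oxide to its end oxygen.

What is the reactant? It is a six-membered carbon ring, and one of its carbons bears a propanoyl group, a ketone carbonyl with an ethyl end. Three ring bonds from that carbon, either way round, stands C2, which carries the carbonyl oxide. C2 is double-bonded to O1, and O1 is singly bonded to the end oxygen O3. O1 has the formal positive charge and O3 the formal negative charge.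

What sits at the carbon that gives up the hydrogen? C6 is a ring methylene next to C2, bearing H6 and a second hydrogen.

Which bonds change besides the two to H6? C2-O1 drops to a single bond, and C6-C2 rises to a double bond.

What is new in the product? O3 now bears the former H6, which makes a neutral hydroperoxide group on C2. C6 bears one hydrogen, and the ring is a cyclohexene with its double bond between C2 and C6.

In this class one molecule passes through the saddle point; its barriers here are measured from the reactant at its lowest located minimum, at B3LYP-D3(BJ)/def2-SVP, gas phase, on that level's own geometries and harmonic frequencies. To the electronic barrier is added the change in zero-point energy, the energy that a molecule's vibrations keep even at absolute zero. On this step a correction of -3.1 kcal/mol links the electronic barrier, 15.8 kcal/mol, to the barrier with zero-point energy, 12.7 kcal/mol. The corrections of 63 counted steps of the class have a median of -2.7 kcal/mol; four fifths lie from -3.1 kcal/mol to -2.4 kcal/mol; the step told here lies at the lower end of that range. The class's lesson for a further step: electronic barrier less 2.7 kcal/mol for the barrier with zero-point energy; a margin of 0.4 kcal/mol covered at least four in five counted steps. For this step the median correction gives 13.1 kcal/mol, the computed barrier 12.7 kcal/mol: a gap of 0.4 kcal/mol, inside the margin.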